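The forecaster had the drawn structures, the bonds that change, the level and the medium, and it had no number of the calculation. The reaction as drawn is `C1[C@H]2C[C@@H]([C@@H](C)[C@@H]1NCc1scc[c:6]1[CH:3]=[CH2:5])C2(C)C.C1CC[CH:7]CC1>>[C@H]12C([C@H]([C@H]([C@@H](C1)NCc1scc[c:6]1[CH:3][CH2:5][CH:7]1CCCCC1)C)C2)(C)C`. The drawing shows an addition of a carbon radical at the unsubstituted end of a vinyl arene. C5 is the methylene carbon of the vinyl group, and C3 is the vinyl carbon bonded to C6 of the thiophene ring. C7 is the radical carbon of the six-membered ring of the cyclohexyl radical. The ring carbon next to C6 carries a methylene group bonded to nitrogen, and that nitrogen is bonded to a bicyclic ring system with three methyl groups. C5-C7 forms and C5-C3 becomes single, and the product is a radical at C3.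

The forecaster reasoned that only a pi bond would be lost, so the step should be clearly exothermic. The forecaster inferred an early transition state. The amine was expected to have little direct effect on C5. The forecaster judged the cyclohexyl radical to be a nucleophilic secondary alkyl radical and the alkene a styrene-like acceptor, so polar assistance should be modest. The forecaster reasoned from the intrinsic barrier of additions to conjugated alkenes. It assumed a van der Waals contact of the two partners below the separated species, and that contact would add to the barrier. The forecaster pictured a long forming bond at the transition state. It argued that the strong exothermicity and the conjugated acceptor should stretch that bond slightly.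

For the energies, barriers count from the complex of both partners, as gas-phase electronic energy. OrbMol v2 (a neural network potential) gave both geometries and energies. The step as a whole carries a reaction energy that comes to -26.8 kcal/mol between the two end minima. The addition of C7 to C5 has a barrier that comes to 6.7 kcal/mol. The blind guess of 6.3 kcal/mol for the barrier ended up 0.4 kcal/mol too low. The barrier counts from a single conformer and arrangement of the partners, and a lower one may exist.

Now the geometry of the vinyl unit. The former double bond appears with C5-C3 at 1.33 Å at the start of the path, C5-C3 at 1.36 Å at the transition state and C5-C3 at 1.49 Å at the product end. The bond between the vinyl carbon and the ring appears with a C3-C6 separation of 1.47 Å at the reactant end of the path, C3-C6 at 1.45 Å in the transition state and C3-C6 at 1.40 Å at the product end of the path. The new bond appears with C5-C7 of length 1.55 Å at the end of the path and C5-C7 at 2.31 Å at the saddle. The guess of 2.32 Å for C5-C7 came out 0.01 Å too long. The potential imitates ωB97M-V in def2-TZVPD.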